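Let us put `CC(C)[CH:9]([O:8][C:7](C)=O)[NH2:1]` on the board and begin where the forecaster began. The forecaster pictured the amino nitrogen N1 swinging across toward the acetyl carbon C7. What we can read off the drawing ourselves is plain enough. N1 and the ester oxygen O8 both sit on C9, and O8 carries C7. The new bond is C7-N1. O8-C7 breaks and C9-N1 breaks. The products are the amide `C[C:7]([NH2:1])=O` and the aldehyde `CC(C)[CH:9]=[O:8]`. The four reacting atoms N1, C9, O8 and C7 close a ring of four atoms at the transition state.

Now the reasoning toward the barrier. The forecaster reasoned that a four-centre arrangement would be costly to reach. It reasoned that the lone pair on N1 should have to approach C7 at an awkward angle. The forecaster argued that no proton shuttle would be on hand to assist the nitrogen in a lone molecule. The isopropyl group on C9 and the methyl group on C7 were thought to do next to nothing for the height of the climb.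

Then the geometry. The forecaster expected the approach of N1 to C7 to have gone some way by the saddle point. It expected C9-N1 to be stretched but still holding on. The forecaster judged that bond making and bond breaking would each be roughly midway, so it concluded that the transition state should be central.

We turn to the optimised saddle point and take the bonds one at a time. There is a single imaginary frequency of 337i cm-1, and the path runs in one stage. For the forming bond the optimised structure has a C7-N1 distance of 1.60 Å at the transition state, on its way to a C7-N1 distance of 1.36 Å at the product end of the path. On this distance, the blind forecast of 1.85 Å for C7-N1 at the transition state was 0.25 Å too long.

Next we look at the bond from the nitrogen to its old carbon. It starts from a C9-N1 distance of 1.44 Å at the reactant end of the path, and the saddle point shows a C9-N1 distance of 1.61 Å at the transition state. The forecast of 1.95 Å for C9-N1 was 0.34 Å too long.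

The third bond of the set is the ester link. We find an O8-C7 distance of 1.34 Å at the reactant end of the path and then an O8-C7 distance of 2.02 Å at the transition state. In the motion across the top, of the stretching of the three forming and breaking bonds in the imaginary mode, O8-C7 makes up 56%, while of the stretching of the three forming and breaking bonds in the imaginary mode, C9-N1 makes up 31%.

How far has each bond come? A word on terms before we answer: by bond order is meant the Wiberg bond order in the IAO basis, by charge the IAO charge, at B3LYP-D3(BJ)/def2-SVP. With that settled, C7-N1 has covered 60% of the way to its product bond order at the transition state, and O8-C7 has covered 75% of the way to its product bond order. For the remaining one, C9-N1 has covered 29% of the way to its product bond order. We can set two of them side by side: the bond order of C9-N1 at the transition state, 0.74, is larger than that of O8-C7, 0.27. As for the sequence between these two, along the path O8-C7 changes before C9-N1. The bond that becomes the aldehyde carbonyl shows a bond order of 1.21 for C9-O8 at the transition state. The oxygen is worth a look as well: we go from O8 with a charge of -0.36 e at the reactant end of the path to O8 with a charge of -0.64 e at the transition state. For the nitrogen the pair is N1 with a charge of -0.55 e at the reactant end of the path and N1 with a charge of -0.33 e at the transition state.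

Averaging over the set, the three forming and breaking bonds have made 55% of their change in bond order on average. Regarding where the saddle point lies along the way, the blind forecast that the transition state would be central holds: the saddle point is central.

That leaves the energies, and here we fix the convention: energies are given in electronic energy at ωB97M-V/def2-TZVP//B3LYP-D3(BJ)/def2-SVP in the gas phase, unless something else is named, and a barrier is counted from the minimum at the reactant end of the path. Between the two ends we have a reaction energy in electronic energy between the minima at the two ends of the path at ωB97M-V/def2-TZVP//B3LYP-D3(BJ)/def2-SVP in the gas phase that comes to 6.4 kcal/mol. The climb to the four-membered ring comes out as a 47.6 kcal/mol barrier in electronic energy above the minimum at the reactant end of the path at ωB97M-V/def2-TZVP//B3LYP-D3(BJ)/def2-SVP in the gas phase. As to its height, the blind forecast of 38.0 kcal/mol for the barrier in electronic energy above the minimum at the reactant end of the path at ωB97M-V/def2-TZVP//B3LYP-D3(BJ)/def2-SVP in the gas phase was 9.6 kcal/mol too low.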